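`COC(=O)C[N+:1]([BH-:8](C)C)=[C:7](C)C>>COC(=O)C[N:1]([B:8](C)C)[CH:7](C)C`

`COC[N+:1]([BH-:8](C)C)=[C:7](C)C>>COC[N:1]([B:8](C)C)[CH:7](C)C`

One class holds both reactions shown: taken from left to right as drawn, either one is a hydride shift from boron to carbon in the Lewis adduct of a borane and an imine.

The one change between the two structures is the group on N1: in the (methoxycarbonyl)methyl member it is a methylene carrying a methyl ester, and in the methoxymethyl member it is a methylene carrying a methoxy group. On the left-hand side of each reaction stands the adduct. N1 carries a formal plus charge and is double-bonded to C7, a carbon with two methyl groups. B8 is bonded to N1, carries a formal minus charge and holds two methyl groups and H8. On the right-hand side stands a neutral molecule, with the formal charges on N1 and B8 gone. B8 holds its two methyl groups and no hydrogen. C7 carries the former H8 beside its two methyl groups, and is now the central carbon of an isopropyl group. H8-C7 is the new bond on the right-hand side. B8-H8 is lost, and C7-N1 drops to a single bond. The changed group is attached directly to N1 on both sides, through its methylene carbon. N1 is itself an atom whose bonds change, and it stands next to C7 and B8. The ester carbon and the methoxy oxygen stand one atom further off.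

The four reaction energies are electronic energies, computed at B3LYP-D3(BJ)/def2-SVP; both reaction energies are defined alike: the difference between the reactant and the product, each at its lowest located minimum, with the left-hand side subtracted; reactants and products keep their gas-phase structures, and the solvent model is applied to these in a single-point calculation; lower means more negative or less positive, and a lower member is named only where the two differ by more than 1.0 kcal/mol.

In the gas phase the reaction energy of the (methoxycarbonyl)methyl member is -30.6 kcal/mol and that of the methoxymethyl member -31.7 kcal/mol; the difference comes to 1.1 kcal/mol, and the lower value belongs to the methoxymethyl member.

The (methoxycarbonyl)methyl member has a reaction energy of -28.1 kcal/mol in a conductor-like polarizable continuum model of toluene, the methoxymethyl member one of -29.1 kcal/mol: a difference of 1.0 kcal/mol, too close to call.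

The methoxymethyl member's reaction energy less the (methoxycarbonyl)methyl member's equals the energy of an exchange on paper, in which the methoxymethyl member's reaction runs forwards and the (methoxycarbonyl)methyl member's backwards.

The shifts from the gas phase to the conductor-like model of toluene are +2.5 kcal/mol (the (methoxycarbonyl)methyl member) and +2.6 kcal/mol (the methoxymethyl member); the difference was -1.1 kcal/mol and becomes -1.0 kcal/mol: a change of 0.1 kcal/mol.

For this class the count runs over 115 pairs, which draw on 80 reactions: a pair's difference changes by a median of 0.4 kcal/mol, against 3.0 kcal/mol for a reaction energy alone, both as sizes; in eight pairs out of ten the change is 0.6 kcal/mol or less; a lower member is named in the gas phase in 79 pairs; in the conductor-like model of toluene that member stays lower in 72, gives way in none, and the call is too close in 7; that count includes this pair.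

On a further pair from this class, no correction is applied: the difference in the gas phase is taken over in the conductor-like model of toluene, and eight times out of ten that misses by 0.6 kcal/mol or less; the ranking is kept in 72 of 79 ranked pairs; for a single reaction energy the median shift is 3.0 kcal/mol, two times the difference's 0.4 kcal/mol or more; whether the continuum model is right in itself, these counts do not say.

For this pair the rule is off by 0.1 kcal/mol, a miss within the 0.6 kcal/mol that covers eight pairs in ten; and a ranking is possible in the gas phase (the methoxymethyl member lower) but not in the conductor-like model of toluene.

How often such an estimate holds was counted on some computed cases of the class; for further cases it may hold less often.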